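You asked what this cobalt complex does in its one step, and the answer begins with the groups next to the metal, so look at them here: `[CoH:4]<-1(<-[P:1](c2ccccc2)(C)C)(<-[C-]#[O+])(<-[CH:2](=[CH2:3]1)CN1CC(c2sncn2)=CCC1)<-[C-]#[O+]>>[Co:4](<-[P:1](c1ccccc1)(C)C)(<-[C-]#[O+])(<-[C-]#[O+])[C@H:2]([CH3:3])CN1CC(=CCC1)c1sncn1`. The ligands of Co4 at the start include dimethylphenylphosphine and two carbon monoxide ligands. An arrow shows a ligand atom that lends electrons to the metal, and neighbouring carbons with arrows are held side-on as one unit. The hydride H4 and the alkene C2-C3 complete the set around Co4. From C2, a methylene leads to the nitrogen of a tetrahydropyridine ring that carries a thiadiazole.

Now the moving atoms. As drawn, the step is an insertion of an alkene into a cobalt-hydrogen bond that gives the branched alkyl. The end of the drawing keeps the same ligands on Co4, with C2 as the carbon bonded to the metal and C3 as a methyl group that has taken up H4. C3-H4 forms, and Co4-H4 and Co4-C3 pass into an agostic contact. Energies and geometries were obtained with OrbMol v2, a neural network potential; OrbMol v2 was fitted to ωB97M-V/def2-TZVPD, and a small network trained at this level on similar steps corrected both geometries and energies.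

The drawing leaves several questions for you. How does the alkene lie against the hydride before it moves? The alkene starts turned across the bond from Co4 to H4 and has not fully lined up at the saddle point. Where does phosphorus stand relative to the hydrogen? On Co4, P1 starts opposite H4, and at the end it stands beside H4. What still ties H4 to the metal once the new bond stands? At the end H4 and C3 are held by Co4 in an agostic contact, which the drawing leaves out. Which spin state carries the step? All three points were calculated as singlets. Which arrangements of the ligands around cobalt does it pass through? One arrangement of the ligands was computed. And what of the ring alkene and the thiadiazole further along the molecule? No other reactive group of the molecule was examined.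

Follow the hydrogen along its path. Co4-H4 runs from 1.46 Å in the reactant form to 1.49 Å in the transition state and to 1.77 Å in the product form, and C3-H4 is 1.66 Å in the transition structure and 1.16 Å in the product form. Turn next to the carbons of the alkene. Co4-C3 comes to 2.10 Å at the saddle point, against 2.07 Å in the reactant form and 2.22 Å in the product form, and Co4-C2 is 2.05 Å at the saddle point and 1.95 Å in the product form. C2-C3 runs from 1.39 Å in the reactant form to 1.41 Å at the saddle point and to 1.50 Å in the product form. The phosphine stays on the metal throughout: Co4-P1 runs from 2.22 Å through 2.19 Å in the transition structure to 2.18 Å. Two angles complete the shape. At the transition state the angle C2-Co4-H4 comes to 87°, and the angle Co4-H4-C3 measures 84° at the saddle point.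

Last come the energies. Gas-phase electronic energy is meant, measured from the first minimum. The step passes through a saddle point 7.6 kcal/mol above the start. The barrier is that of one initial conformer. The end minus the start comes to 0.3 kcal/mol, and the two count as level. Keep this beside those energies when you make your own estimate: zero-point energy is left out of the electronic energies, and a hydrogen moves in this step. The calculation did not choose which carbon ends on cobalt; the drawing set it.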